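The methyl member: `O=C1CC[N+:6](=[CH2:2])[N-:7]1.C[CH:3]=[CH2:4]>>C[C@@H:3]1[CH2:2][N:6]2CCC(=O)[N:7]2[CH2:4]1`

The acetamido member: `O=C1CC[N+:6](=[CH2:2])[N-:7]1.CC(=O)N[CH:3]=[CH2:4]>>CC(=O)N[C@@H:3]1[CH2:2][N:6]2CCC(=O)[N:7]2[CH2:4]1`

One class holds both reactions shown: taken from left to right as drawn, either one is a 1,3-dipolar cycloaddition of an azomethine imine to an alkene.

The single change between the two: the methyl member has a methyl group on C3 of the alkene, and the acetamido member has an acetamido group there, attached through its nitrogen. On the left-hand side of each stand two molecules. The azomethine imine is a five-membered ring with a carbonyl group in it. Its N6 is drawn with a positive charge and its neighbour N7 with a negative charge, and N6 also carries C2, a methylene outside the ring, through a double bond. The other molecule is the alkene, with C3 double-bonded to the methylene end C4. On the right-hand side stands one molecule, a bicycle of two five-membered rings that share a nitrogen-nitrogen bond. In both members the right-hand side has two new bonds, C2-C3 and N7-C4. C2-N6 drops to a single bond, and C3-C4 drops to a single bond. The charges drawn on N6 and N7 are gone. The changed group sits directly on C3 on each side: on an alkene carbon on the left, and on a ring carbon bonded to C2 and C4 on the right.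

The four reaction energies are electronic energies, computed for the gas phase; one definition serves both members: right-hand side less left-hand side, taken between the separate, relaxed molecules of the two sides; at neither level is a structure relaxed again: reactants and products stand as optimised at B3LYP-D3(BJ)/def2-SVP; which member has the lower, that is the more negative, reaction energy is said only for differences above 1.0 kcal/mol.

Taken at B3LYP/def2-SVP, the reaction energy is -35.6 kcal/mol in the methyl member's case and -32.1 kcal/mol in the acetamido member's, so that the methyl member lies 3.5 kcal/mol lower.

The methyl member has a reaction energy of -42.2 kcal/mol at B3LYP-D3(BJ)/def2-SVP, the acetamido member one of -39.1 kcal/mol; the methyl member's reaction energy is the lower of the two, by 3.1 kcal/mol.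

On paper, the acetamido member's reaction forwards and the methyl member's backwards add up to an exchange, whose energy is the acetamido member's reaction energy less the methyl member's.

The methyl member's reaction energy shifts by -6.6 kcal/mol between B3LYP/def2-SVP and B3LYP-D3(BJ)/def2-SVP; the acetamido member's shifts by -7.0 kcal/mol; that takes the difference from +3.5 kcal/mol to +3.1 kcal/mol: a change of 0.4 kcal/mol.

In this class, where 288 pairs of 303 reactions are counted, a reaction energy shifts by 8.4 kcal/mol in the median, a difference by 0.7 kcal/mol (sizes only); eight in ten differences change by 1.4 kcal/mol at most; ranking is possible at B3LYP/def2-SVP for 199 pairs: at B3LYP-D3(BJ)/def2-SVP the ranking comes out the same in 174, opposite in 2, too close to call in 23; the pairs counted for the class include this pair.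

For a pair of the class that was not counted, carry the difference at B3LYP/def2-SVP over unchanged; eight times out of ten the difference at B3LYP-D3(BJ)/def2-SVP lies within 1.4 kcal/mol of that; the lower member stays the lower in 174 of 199 pairs that can be ranked; for a single reaction energy the median shift is 8.4 kcal/mol: at least twice a difference's 0.7 kcal/mol; the 1.4 kcal/mol reflects how the differences scatter, not how accurate either level is.

In this pair the difference changes by 0.4 kcal/mol, within the rule's 1.4 kcal/mol; and the methyl member keeps the lower reaction energy from B3LYP/def2-SVP to B3LYP-D3(BJ)/def2-SVP.

How often such an estimate holds was counted on some computed cases of the class; for further cases it may hold less often.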